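Note to self on the allyl bromide step, reading the drawing before any energies.

`c1(c(C#N)c2c(CCCC2)s1)NC(/C=C/C([C:4]([O-:8])=O)=O)=O.[CH2:1](C=C)[Br:5]>>c1(NC(/C=C/C(=O)[C:4]([O:8][CH2:1]C=C)=O)=O)c(c2CCCCc2s1)C#N.[Br-:5]`

In the substrate, O8 carries the formal negative charge and sits on C4. C4 also bears a doubly bonded oxygen and is joined to a ketone carbon, and beyond that carbon an alkene runs to an amide. The amide nitrogen sits on a thiophene ring with a cyano group, fused to a six-membered ring. In the allyl bromide, C1 is a methylene group with Br5 on one side and the vinyl group on the other. Between the two sides of the drawing, O8-C1 forms and C1-Br5 breaks. The formal negative charge sits on O8 in the reactant and on Br5 in the product.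

In kind, the step is a substitution of halide by a carboxylate.

What is open: how high is the saddle point, does the kind of energy shift the figure, and which zero does the count use?

To fix terms, gas-phase electronic energy is meant, counted from the isolated molecules, except where stated.

The neural network potential OrbMol v2 supplied the structures and energies.

The bare figure for this step is a barrier of 3.5 kcal/mol above the separate molecules, in electronic energy. The barrier is that of one starting conformer.

Next comes the change of energy kind. Treating low modes after Grimme means that each vibration's entropy lies between that of a harmonic oscillator and that of a free rotor, the softer the vibration the closer to the rotor, while zero-point energy and enthalpy stay harmonic.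

Free energy (1 atm, 298 K, low modes after Grimme) instead of electronic energy raises the barrier counted from the separated molecules by 14.4 kcal/mol. The step then stands at a barrier of 17.9 kcal/mol above the isolated molecules, in free energy.

Now the zero. Two partners offer two of them: the separated molecules, or the pair lying together as a minimum of its own. With the second zero, the step shows a barrier of 17.6 kcal/mol above the complex of the two partners, in electronic energy.

The electronic barrier is 14.1 kcal/mol higher from the two partners' complex than from the separated molecules.

Back in the other kind of energy, the step shows a barrier of 17.8 kcal/mol above the partners' complex, in free energy. The potential approximates ωB97M-V with def2-TZVPD.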